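I start with the drawing. One molecule is `[O:1]=[C:10]=[CH:9][C:7](=[O:8])c1ccccc1F`, the other `[CH:2]#[C:6]OC`. O8 sits on C7. C7 carries the aryl ring and C9, and C9 is bonded to C10, which carries O1. The alkyne has the methoxy group on C6 and a hydrogen on C2. Two bonds must form: O8-C6 and C10-C2. The product is `COc1cc(=O)cc(-c2ccccc2F)o1`, with a six-membered ring.

What differs is one group, and it stands on C7. The 2-fluorophenyl member has a ring with one fluorine, beside the bond to C7. The pentafluorophenyl member has fluorine on all five free ring positions. C7 forms no new bond itself, yet it stands right next to O8, which does. I hold on to that: the change sits one atom from a forming bond.

What should five fluorines do? The forecaster reasoned that the pentafluorophenyl ring would withdraw electrons much more strongly. It expected C7 and the whole ketene unit to become more electrophilic. The forecaster argued that negative charge on the O8-C7-C9 fragment would be better stabilized. Fluorines turned toward the incoming alkyne would cost something, but that cost should stay small beside the electronic gain. The forecaster expected the pentafluorophenyl member to have the lower barrier, and it guessed a size for the gap.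

The level is ωB97M-V/def2-TZVP//B3LYP-D3(BJ)/def2-SVP in the gas phase and the energies are given in electronic energy, unless something else is named; a barrier is counted from the separated molecules. On the direction, the blind forecast that the pentafluorophenyl member would have the lower barrier holds: the barrier in electronic energy above the separated molecules at ωB97M-V/def2-TZVP//B3LYP-D3(BJ)/def2-SVP in the gas phase for the pentafluorophenyl member, 7.7 kcal/mol, is lower than that for the 2-fluorophenyl member, 10.7 kcal/mol. The blind forecast of 2.0 kcal/mol for the gap by which the pentafluorophenyl member would lie below the other, both barriers taken in electronic energy above the separated molecules at ωB97M-V/def2-TZVP//B3LYP-D3(BJ)/def2-SVP in the gas phase, came out 1.0 kcal/mol too small, which counts as a hit. In the calculation, the barrier in electronic energy above the separated molecules at ωB97M-V/def2-TZVP//B3LYP-D3(BJ)/def2-SVP in the gas phase of the 2-fluorophenyl member lies 3.0 kcal/mol above that of the pentafluorophenyl member.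

Next I open the transition states. By bond order is meant the Wiberg bond order in the IAO basis, by charge the IAO charge, at B3LYP-D3(BJ)/def2-SVP. The transition state is early in both members.

The group stands on C7, beside O8. I take O8-C6 now. O8-C6 at the transition state of the pentafluorophenyl member, 2.68 Å, is longer than that bond at the transition state of the 2-fluorophenyl member, 2.63 Å. Then the other new bond. C10-C2 at the transition state of the 2-fluorophenyl member, 2.09 Å, is shorter than that bond at the transition state of the pentafluorophenyl member, 2.15 Å.

Within each member I set these two bonds against each other. C10-C2 is further along than O8-C6 at the transition state of the pentafluorophenyl member, and at the transition state of the 2-fluorophenyl member, O8-C6 is less advanced than C10-C2.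

Now O8 itself. Here the charge on O8 at the transition state of the 2-fluorophenyl member, -0.51 e, is more negative than that at the transition state of the pentafluorophenyl member, -0.47 e. Then the remaining reacting carbons. The two members are about the same in the charge on C10, the charge on C6 and the charge on C2, all at the transition state.

Where does the step end? The reaction energy in electronic energy between the separate, relaxed molecules of the two sides at ωB97M-V/def2-TZVP//B3LYP-D3(BJ)/def2-SVP in the gas phase for the 2-fluorophenyl member, -70.0 kcal/mol, is higher than that for the pentafluorophenyl member, -71.3 kcal/mol.

I also look at the energies from the geometry's own method. The barrier in electronic energy above the separated molecules at B3LYP-D3(BJ)/def2-SVP in the gas phase for the 2-fluorophenyl member, 3.8 kcal/mol, is higher than that for the pentafluorophenyl member, 1.2 kcal/mol.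

Does the C10-C2 distance at the transition state go along with the barrier here?

In this pair the lower barrier in electronic energy above the separated molecules at ωB97M-V/def2-TZVP//B3LYP-D3(BJ)/def2-SVP in the gas phase goes with the longer C10-C2 distance at the transition state.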